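Bonds to make in `C=C[N:3]=[N+:6]=[N-:4].COB(OC)[C:2]#[CH:9]>>C=C[n:3]1[n:6][n:4][cH:9][c:2]1B(OC)OC`: N3-C2 and N4-C9. Bonds to break: none outright. Every atom of both partners stays in the single product, so this is an addition.

Start with the left-hand partner, `C=C[N:3]=[N+:6]=[N-:4]`. It is a vinyl azide: a chain of three nitrogens, N3, N6 and N4, with the vinyl group on N3, the formal positive charge on the middle atom N6 and the formal negative charge on the end atom N4. The other partner, `[CH:9]#[C:2]B(OC)OC`, is a terminal alkyne. C2 carries the boron with its two methoxy groups, and C9 carries the hydrogen. As drawn, C2-C9 is a triple bond.

So the two ends of the azide chain meet the two ends of the alkyne. Which end goes to which? The drawing settles that: N3, the nitrogen with the vinyl group, bonds to C2, the carbon with the boron, and N4 bonds to C9, the carbon with the hydrogen.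

The product, `C=C[n:3]1[n:6][n:4][cH:9][c:2]1B(OC)OC`, has a five-membered ring of three nitrogens and two carbons. Going round it: N3, N6, N4, C9, C2, and back to N3. The vinyl group stays on N3, and its carbon-carbon double bond is drawn the same on both sides. The boron stays on C2 and keeps both of its oxygens, and the hydrogen stays on C9. All of this is one step, running from the complex of the two partners to the ring. How high is its saddle point?

Energies are electronic, at B3LYP-D3(BJ)/def2-SVP; the barrier is counted from the complex of the two partners; each number in a solvent rests on single points at the gas-phase geometries and is set against the gas phase; 0.5 kcal/mol or less counts as about the same. For this step the calculation finds a barrier of 18.4 kcal/mol in the gas phase. With the conductor-like model, acetonitrile raises the barrier by 0.9 kcal/mol; toluene raises it by 0.5 kcal/mol: the second counts as about the same as in the gas phase. With SMD, acetonitrile raises the barrier by 0.3 kcal/mol; toluene lowers it by 0.3 kcal/mol: both count as about the same as in the gas phase. Between the conductor-like model and SMD the barrier differs most for toluene: by 0.8 kcal/mol, SMD's being the lower. The charges are IAO charges. The labelled atoms are the azide nitrogens N3, N6 and N4 and the alkyne carbons C2 and C9, and the bonds changing at them are N3-C2 and N4-C9, which form, along with C2-C9, N3-N6 and N6-N4. At the transition state the labelled atoms bear 0.31 e less charge, signs aside, than at the reactant end of the path. In every 100 steps computed alike whose labelled atoms bear over 0.10 e less charge, signs aside, at the transition state, acetonitrile in the conductor-like model lowers the barrier in 31, raises it in 33 and leaves it about the same in 36: this step belongs to the 33 with the higher barrier; in SMD acetonitrile leaves this step's barrier about the same.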